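Bonds to make and break in `Clc1ccc([C:8]([S:5][CH2:9][CH:6]=[CH2:4])=[CH2:2])cc1>>Clc1ccc([C:8](=[S:5])[CH2:2][CH2:4][CH:6]=[CH2:9])cc1`: C2-C4 forms and S5-C9 breaks. Everything else is bookkeeping along one chain.

Start at C8 in the reactant. It carries the chlorophenyl ring, S5, and a double bond out to the methylene carbon C2, so the sulfur is bound to a vinyl carbon. On its other side S5 holds the allyl group: the methylene carbon C9, then the methine carbon C6, then the terminal methylene carbon C4, with a double bond between C6 and C4. Walk the chain from end to end and it runs C2, C8, S5, C9, C6, C4: six atoms, a double bond at each end, and the carbon-sulfur bond that breaks in the middle. No atom bears a formal charge as drawn, on either side.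

The two ends of that chain, C2 and C4, are the atoms that join. The product side reads straight off from there. C8 keeps the ring and now holds S5 as a thiocarbonyl sulfur. C2 is a plain methylene carbon bound to C4, also a methylene carbon. C6 and C9 share the double bond, so C9, the carbon that held sulfur, is the terminal methylene carbon of a butenyl chain on C8. The allyl unit has therefore changed its point of attachment from one end to the other. No hydrogen changes place: C2, C4 and C9 keep two each and C6 keeps one. The chlorophenyl ring is the same as drawn on both sides. This is a thio-Claisen rearrangement, one reaction step from one isomer to another.

At the saddle point C2, C8, S5, C9, C6 and C4 form a ring of six atoms, and the calculation finds that ring in a boat shape. What does it cost to reach that boat?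

Each number in a solvent rests on single points at the gas-phase geometries, in electronic energy at B3LYP-D3(BJ)/def2-SVP, and is set against the gas phase; the barrier is counted from the minimum at the reactant end of the path; up to 0.5 kcal/mol counts as about the same. For this rearrangement the calculation gives a barrier of 22.3 kcal/mol in the gas phase. In the conductor-like model acetonitrile lowers the barrier by 1.4 kcal/mol and toluene lowers it by 0.7 kcal/mol. In SMD acetonitrile lowers the barrier by 1.7 kcal/mol and toluene lowers it by 1.0 kcal/mol. The conductor-like model and SMD lie within 0.5 kcal/mol of each other in the barrier, for each solvent. The charges are IAO charges. The labelled atoms are the six of the chain as drawn, C2, C8, S5, C9, C6 and C4: C2-C4 forms, S5-C9 breaks, C8-S5 rises to a double bond, C9-C6 rises to a double bond, C2-C8 drops to a single bond and C6-C4 drops to a single bond. Signs aside, the labelled atoms bear 0.15 e less charge at the transition state than at the reactant end of the path. Take 100 steps computed alike whose labelled atoms bear over 0.10 e less charge, signs aside, at the transition state: acetonitrile in the conductor-like model lowers the barrier in 31 of them, leaves it about the same in 36 and raises it in 33; this step is among the 31 with the lower barrier; in SMD acetonitrile lowers this step's barrier. On the same geometries the more reliable ωB97M-V/def2-TZVP gives this step a gas-phase barrier of 30.2 kcal/mol.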